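Which bonds change in this step, between which labelled atoms, and what stands at those atoms on each side? On the left of `C[SiH:7](C)[C:4](c1ncco1)=[O:1]>>C[SiH:7](C)[O:1][C:4]c1ncco1`, the carbonyl carbon C4 bears a dimethylsilyl group through Si7, a doubly bonded O1 and an oxazole ring. As drawn, from left to right, this step is a 1,2-shift of silicon from carbon to oxygen in an acylsilane. The reactant, `C[SiH:7](C)[C:4](=[O:1])c1ncco1`, is an acylsilane in which Si7 carries two methyl groups, one hydrogen and C4. The ring is a five-membered oxazole, and its ring oxygen and ring nitrogen are both bonded to the ring carbon that bears the acyl group. The product, `C[SiH:7](C)[O:1][C:4]c1ncco1`, is a siloxycarbene. On this side the new bond is Si7-O1, and the bond that is gone is Si7-C4. C4-O1 drops to a single bond, and O1 now bridges C4 and Si7. C4 is a divalent carbon as drawn, with one bond to O1 and one to the ring carbon. The comparison is of electronic energies in the gas phase; the geometries come from B3LYP-D3(BJ)/def2-SVP and stay the same at both levels; by reaction energy is meant the difference between the reactant and the product, each at its lowest located minimum. For this step the calculation gives a reaction energy of 29.9 kcal/mol at B3LYP/def2-SVP and of 31.5 kcal/mol at B3LYP-D3(BJ)/def2-SVP; that is a shift of +1.6 kcal/mol. Within the class, over 105 counted steps, the shift has its median at +1.8 kcal/mol; +0.9 kcal/mol to +2.8 kcal/mol holds eight of ten; among those counted, this step lies inside that span. For a further step in this class, its reaction energy at B3LYP/def2-SVP plus 1.8 kcal/mol stands for the one at B3LYP-D3(BJ)/def2-SVP, give or take 1.0 kcal/mol, that span's farthest reach from its median; it is the shift's spread that the margin measures: how near either level comes to the true value is another matter. Worked on this step, 29.9 kcal/mol plus 1.8 kcal/mol makes 31.7 kcal/mol, against 31.5 kcal/mol at B3LYP-D3(BJ)/def2-SVP, a gap of 0.2 kcal/mol, inside the margin.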